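`COC(=O)c1ccc([C:1]2=[CH:11][CH2:7][CH:5]=[CH:4][CH2:8]2)cc1>>COC(=O)c1ccc(-[c:1]2[cH:11][cH:7][cH:5][cH:4][cH:8]2)cc1.[H][H]`

`F[C:1]1=[CH:11][CH2:7][CH:5]=[CH:4][CH2:8]1>>F[c:1]1[cH:11][cH:7][cH:5][cH:4][cH:8]1.[H][H]`

The pair shown is made of two reactions of a single class: each time, from left to right as drawn, a loss of dihydrogen from a cyclohexa-1,4-diene to an arene.

Both the 4-(methoxycarbonyl)phenyl member and the fluoro member have a six-membered carbon ring on the left-hand side, and an arene plus one molecule of dihydrogen on the right-hand side. Going round the left-hand ring: C1 is double-bonded to C11, C11 is bonded to the methylene carbon C7, C7 to C5, C5 is double-bonded to C4, C4 is bonded to the second methylene carbon C8, and C8 closes the ring at C1. H7 is one of the two hydrogens on C7, and H8 is one of the two on C8.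

Same changes in both members: H7-H8 forms, H7-C7 breaks and C8-H8 breaks. In the ring, C7-C11, C7-C5, C1-C8 and C8-C4 are drawn single on the left and gain double-bond character. C11-C1 and C4-C5 are drawn double on the left and become bonds of the arene ring.

One group is changed, and it sits on C1. The 4-(methoxycarbonyl)phenyl member has the phenyl ring of that group bonded to C1 through a carbon-carbon bond, and the fluoro member has a fluorine atom there. On the left-hand side, C1 is next to C8, the carbon of C8-H8, and two bonds from C7, the carbon of H7-C7. On the right-hand side the group is on C1 of the arene ring, and H7-H8 is a separate molecule.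

Reaction energies are ranked with their signs, the more negative being the lower, and not ranked at 1.0 kcal/mol or less apart; both reaction energies are defined alike: the difference between the separate, relaxed molecules of the two sides, with the left-hand side subtracted; gas phase and electronic energy are common to the four reaction energies; the four numbers rest on the structures optimised at B3LYP-D3(BJ)/def2-SVP.

The 4-(methoxycarbonyl)phenyl member's reaction energy at B3LYP-D3(BJ)/def2-SVP amounts to -1.6 kcal/mol, the fluoro member's to -0.3 kcal/mol; the difference comes to 1.3 kcal/mol, and the lower value belongs to the 4-(methoxycarbonyl)phenyl member.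

At B3LYP-D3(BJ)/def2-TZVP, -3.7 kcal/mol is computed as the reaction energy of the 4-(methoxycarbonyl)phenyl member, -1.9 kcal/mol as that of the fluoro member, so that the 4-(methoxycarbonyl)phenyl member lies 1.8 kcal/mol lower.

Run the fluoro member's reaction forwards and the 4-(methoxycarbonyl)phenyl member's backwards, on paper: the energy of that exchange is the fluoro member's reaction energy less the 4-(methoxycarbonyl)phenyl member's.

Putting B3LYP-D3(BJ)/def2-TZVP in place of B3LYP-D3(BJ)/def2-SVP shifts the 4-(methoxycarbonyl)phenyl member's reaction energy by -2.1 kcal/mol and the fluoro member's by -1.6 kcal/mol; with its sign, the difference is +1.3 kcal/mol before and +1.8 kcal/mol after the change, 0.5 kcal/mol apart.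

Within the class (107 counted pairs from 71 reactions), signs aside, the median is 1.8 kcal/mol for a reaction energy's shift and 0.2 kcal/mol for a difference's change, and 0.5 kcal/mol bounds the change in eight pairs out of ten; for the 39 pairs that can be ranked at B3LYP-D3(BJ)/def2-SVP, the ranking at B3LYP-D3(BJ)/def2-TZVP is the same in 37, reversed in none and too close to call in 2; this pair is one of the pairs counted for the class.

Looking ahead to the next pair of this class, take the difference at B3LYP-D3(BJ)/def2-TZVP to be its value at B3LYP-D3(BJ)/def2-SVP: within 0.5 kcal/mol of that value eight times out of ten; in 37 of the 39 ranked pairs the lower member stays the same; one reaction energy alone shifts by 1.8 kcal/mol in the median, at least double the 0.2 kcal/mol of a difference; agreement between the two settings is counted; the accuracy of either level is a separate matter.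

For this pair the rule is off by 0.5 kcal/mol, a miss within the 0.5 kcal/mol that covers eight pairs in ten; the ranking is the same both times: the 4-(methoxycarbonyl)phenyl member lies lower at B3LYP-D3(BJ)/def2-SVP and at B3LYP-D3(BJ)/def2-TZVP.

How often such an estimate holds was counted on some computed cases of the class; for further cases it may hold less often.

The reaction energies are better taken from ωB97M-V/def2-TZVP, which on the same geometries gives +0.6 kcal/mol for the 4-(methoxycarbonyl)phenyl member and +2.4 kcal/mol for the fluoro member. In electronic energy the step for the fluoro member is therefore uphill, not downhill.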